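What am I looking at in `CO[C@@H:3]1[C:6](=O)[CH:1]=[C:8]1CC(C)C>>CO/[CH:3]=[C:8](/CC(C)C)[CH:1]=[C:6]=O`, and what becomes of each labelled carbon?

Start with the groups on the reacting atoms of the reactant, `CO[C@@H:3]1[C:6](=O)[CH:1]=[C:8]1CC(C)C`. C3 carries a methoxy group and a hydrogen, and it is a stereocentre as drawn. Its neighbour C6 is the carbonyl carbon. C1 carries a hydrogen, and C8, joined to C1 by a double bond, carries an isobutyl group. The reactant has a single four-membered ring, with a ketone and one double bond inside it.

As drawn, from left to right, this step is an electrocyclic ring opening of a cyclobutenone to a vinylketene.

The bond to watch is C6-C3, the single bond between the carbonyl carbon and the carbon bearing the methoxy group. C6-C3 breaks, and the ring opens with it. The product, `CO/[CH:3]=[C:8](\[CH:1]=[C:6]=O)CC(C)C`, is an open chain, and it has no bond between a new pair of atoms. C8-C3 rises to a double bond, which puts the methoxy group and the isobutyl group on the two ends of one alkene. C3 is a stereocentre no longer. C1-C8 drops to a single bond. C6-C1 rises to a double bond, so C6 stands between two double bonds, one to C1 and one to its oxygen, as the ketene carbon.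

The geometries come from B3LYP-D3(BJ)/def2-SVP and stay the same at both levels; all energies are electronic energies in the gas phase; each reaction energy is taken between the reactant and the product, each at its lowest located minimum. For this step the calculation gives a reaction energy of -4.8 kcal/mol at B3LYP-D3(BJ)/def2-SVP and of -6.7 kcal/mol at B3LYP-D3(BJ)/def2-TZVP; the shift is -1.9 kcal/mol. Among the 919 steps counted for this class, the median shift is -1.8 kcal/mol and eight of ten fall between -2.9 kcal/mol and -0.7 kcal/mol; among those counted, this step lies inside that span. With a further step of this class in hand, take 1.8 kcal/mol off the value at B3LYP-D3(BJ)/def2-SVP, and the result estimates that step's reaction energy at B3LYP-D3(BJ)/def2-TZVP, allowing 1.1 kcal/mol (how far that span reaches from its median); it is the shift's spread that the margin measures: how near either level comes to the true value is another matter. Worked on this step, -4.8 kcal/mol less 1.8 kcal/mol makes -6.6 kcal/mol, against -6.7 kcal/mol at B3LYP-D3(BJ)/def2-TZVP; the difference, 0.1 kcal/mol, is inside the margin.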